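Two bonds have to be made and one has to be broken in `[CH2:8]=[O+:3][O-:2].C[OH:1]>>C[O:1][CH2:8][O:3][OH:2]`. C8-O1 forms: the oxygen O1 of the alcohol `C[OH:1]` takes the carbon C8 of `[CH2:8]=[O+:3][O-:2]` as a new partner. O2-H1 forms as well: the hydrogen H1, bound to O1 in the alcohol, ends up on the terminal oxygen O2. O1-H1 breaks. C8-O3 drops to a single bond. As drawn, from left to right, this step is a gas-phase addition of the O-H bond of a single water or alcohol molecule across a carbonyl oxide. In the carbonyl oxide the three heavy atoms C8, O3 and O2 stand in a row, with O3 in the middle and two hydrogens on C8; in the alcohol, O1 carries a methyl group and H1. In `C[O:1][CH2:8][O:3][OH:2]` the row runs O1, C8, O3, O2, with the methyl group on O1 at one end and the former H1 on O2 at the other. The methyl group stays on O1 in the drawing, and O2 stays bound to O3. The drawing leaves open where along the path the transition state lies, how high it stands, and in what order the bonds change.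

For the bonds, the bond orders are of Wiberg's kind, in the IAO basis. For the energies, energies are given in electronic energy at B3LYP-D3(BJ)/def2-SVP in the gas phase, unless something else is named, and a barrier is counted from the complex of the two partners. The atoms to watch on the way are C8, O1, H1 and O2. In the calculation, at 3% of the stretch of the path in which the bonds change the electronic energy at B3LYP-D3(BJ)/def2-SVP in the gas phase is 1.7 kcal/mol above the complex of the two partners, with C8-O1 at 2.32 Å (bond order 0.15), O2-H1 at 1.74 Å (0.13), O1-H1 at 1.00 Å (0.74).

Where does the transition state lie? The transition state lies at 27% of the stretch of the path in which the bonds change. Judged by how far the bond changes have come, the transition state is early. How high is the barrier? The calculation gives a 3.0 kcal/mol barrier in electronic energy above the complex of the two partners at B3LYP-D3(BJ)/def2-SVP in the gas phase. Beside it stands a 2.4 kcal/mol barrier in electronic energy above the complex of the two partners at ωB97M-V/def2-TZVP//B3LYP-D3(BJ)/def2-SVP in the gas phase.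

Do O2-H1 and O1-H1 change together, or does one go ahead of the other? Along the path O2-H1 and O1-H1 change together. O2-H1 and O1-H1 are about equally far along at the transition state. Bond by bond, O2-H1 reaches half of its change at 45% of the stretch of the path in which the bonds change, and O1-H1 reaches half of its change at 45% of that stretch. For the carbon-oxygen bond C8-O1, C8-O1 reaches half of its change at 43% of that stretch. Along the path the bonds change in one stage.

Then the same three bonds, C8-O1, O2-H1 and O1-H1, come up once again. At 72% of the stretch of the path in which the bonds change the electronic energy at B3LYP-D3(BJ)/def2-SVP in the gas phase is 24.6 kcal/mol below the complex of the two partners, with C8-O1 at 1.63 Å (bond order 0.82), O2-H1 at 0.99 Å (0.74), O1-H1 at 1.62 Å (0.13). The point at 72% of that stretch is not the path's end: its energy stands 17.2 kcal/mol above the minimum at the product end of the path. The step comes out with a -41.8 kcal/mol reaction energy in electronic energy between the minima at the two ends of the path at B3LYP-D3(BJ)/def2-SVP in the gas phase.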